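Bonds to make and break, by label, for this step: `CC(=O)[N-:6]/[N+:4](C)=[N:8]/C(F)(F)F.N#CC[C:7]#[CH:1]>>CC(=O)[N:6]1[N:4](C)[N:8](C(F)(F)F)[C:7](CC#N)=[CH:1]1`. The step drawn here, read from left to right, is a 1,3-dipolar cycloaddition of an azimine to an alkyne.

Two bonds form, N8-C7 and N6-C1, and no drawn bond breaks outright. N8-N4 drops to a single bond. C7-C1 is a triple bond in the alkyne and a double bond in the product. N6-N4 is drawn as a single bond on both sides of the arrow.

Now the partners. The azimine `CC(=O)[N-:6]/[N+:4](C)=[N:8]/C(F)(F)F` is an open chain of three nitrogens, N6, N4 and N8. N6 carries the formal negative charge and an acetyl group, attached through its carbonyl carbon. N4, the middle nitrogen, carries the formal positive charge and a methyl group, and it is double-bonded to N8. N8 has no formal charge and carries a trifluoromethyl group. The alkyne `[CH:1]#[C:7]CC#N` is terminal: C1 bears one hydrogen, and C7 bears a methylene carbon that leads on to a cyano group. The cyano group and the acetyl carbonyl are not among the bonds that change.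

The drawn orientation joins the acetyl-bearing end N6 to the hydrogen-bearing C1, and the trifluoromethyl-bearing end N8 to C7, the alkyne carbon with the cyanomethyl substituent. The product `CC(=O)[N:6]1[CH:1]=[C:7](CC#N)[N:8](C(F)(F)F)[N:4]1C` has a new five-membered ring of three nitrogens and two carbons, with C7-C1 as its one double bond. The formal charges of the azimine are gone: all three ring nitrogens are neutral, and each keeps its substituent.

Counted from the separated molecules; in this class two molecules meet at the saddle point; all at B3LYP-D3(BJ)/def2-SVP in the gas phase, the geometries and harmonic frequencies too. Vibrations keep half a quantum each even at absolute zero: the zero-point energy; its change on the way to the saddle point goes into the barrier. A correction of +1.1 kcal/mol leads from 5.0 kcal/mol in electronic energy to 6.1 kcal/mol with zero-point energy. Four in five of 338 counted reactions of the class show a correction from +0.7 kcal/mol to +1.3 kcal/mol, median +1.0 kcal/mol. A margin of 0.3 kcal/mol around the electronic barrier plus 1.0 kcal/mol took in at least four in five of these reactions: keep it for a further reaction. 5.0 kcal/mol plus 1.0 kcal/mol makes 6.0 kcal/mol; computed: 6.1 kcal/mol; the gap, 0.1 kcal/mol, lies inside the margin. On the same geometries the more reliable ωB97M-V/def2-TZVP gives this step an electronic barrier of 12.4 kcal/mol.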